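Note to self: start with the groups at the reacting atoms in `COc1ccc([C:5](=[O:7])[CH:3]=[C:10]=[O:8])cc1.FC(F)(F)[CH:6]=[O:4]>>COc1ccc([C:5]2=[CH:3][C:10](=[O:8])[O:4][C@@H:6](C(F)(F)F)[O:7]2)cc1`. The step drawn here, read from left to right, is a [4+2] cycloaddition of an alpha-oxoketene with a carbonyl compound to a 1,3-dioxin-4-one. C5 is a ketone carbon: it has a double bond to O7, a para-methoxyphenyl ring on one side and C3 on the other. The methoxy group stands on that ring para to C5, so it is on no reacting atom. C3 bears one hydrogen and links the ketone carbon to the ketene unit. It has a double bond to C10, and C10 has a double bond to O8, so C10 carries no hydrogen and no substituent. The other molecule is trifluoroacetaldehyde. Its C6 bears one hydrogen and a trifluoromethyl group, and its double bond goes to O4.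

Now the atoms that link up. The ketone oxygen O7 bonds to the aldehyde carbon C6: O7-C6 forms. The aldehyde oxygen O4 bonds to the ketene carbon C10: C10-O4 forms. Those are the two new bonds, and no bond breaks. O7-C5 drops to a single bond, C6-O4 drops to a single bond, and C3-C10 drops to a single bond. C5-C3 rises to a double bond.

New in `COc1ccc([C:5]2=[CH:3][C:10](=[O:8])[O:4][C@@H:6](C(F)(F)F)[O:7]2)cc1` is a six-membered ring of O7, C5, C3, C10, O4 and C6. C6 now bears two ring oxygens, its hydrogen and the trifluoromethyl group, and is drawn as a stereocentre. C5 keeps the aryl ring, and C10 now bears O4 beside its carbonyl oxygen O8.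

Geometries from B3LYP-D3(BJ)/def2-SVP; on them electronic energies in the gas phase, barriers from the complex of the two partners. The two molecules first bind to a complex that lies 4.9 kcal/mol below them at B3LYP/def2-SVP; from the separated molecules the saddle point stands at 1.2 kcal/mol: the barriers here count from the complex, where the climb starts. The depth of the complex is no sharp number here: in a double-zeta basis close partners borrow each other's basis functions, and that lowers both the complex and the transition state by a few kcal/mol against the separated molecules. The barrier of this step: 6.1 kcal/mol at B3LYP/def2-SVP; 6.2 kcal/mol at B3LYP-D3(BJ)/def2-SVP; the move, +0.1 kcal/mol. In its class, 248 steps computed alike, the same change comes to -0.7 kcal/mol in the median and to between -1.7 kcal/mol and +1.4 kcal/mol in eight of ten: this step lies inside that span. For a next step of this class computed alike: add the class's median to the barrier at B3LYP/def2-SVP and allow for 2.1 kcal/mol: in eight of ten or more of these steps the sum lay that near the barrier at B3LYP-D3(BJ)/def2-SVP. This step's own sum, 5.4 kcal/mol, misses its barrier at B3LYP-D3(BJ)/def2-SVP by 0.8 kcal/mol: within the allowance; taken as it is, the barrier at B3LYP/def2-SVP misses that at B3LYP-D3(BJ)/def2-SVP by 0.1 kcal/mol; this step is one of the 248 steps counted.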